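We begin with the rings: a pyrazole carries a carboxylic acid, and a methylene bridge ties its ring nitrogen to a benzene ring with bromine, whose neighbouring ether oxygen leads through another methylene to a phenyl ring. `C(c1ccccc1)Oc1c(Cn2nc([cH:6][c:4]2[NH:3][C:5](=[O:1])[CH3:2])C(=O)O)cc(Br)cc1` The moving part is C5-N3, which ties the acetyl carbon to the nitrogen on pyrazole carbon C4. The motion is a rotation around the bond from carbon to nitrogen of an N-aryl amide. On the board, C5 holds O1 and methyl carbon C2, while N3 holds C4 and H3. Behind both geometries and energies stands OrbMol v2, which is a neural network potential.

The forecaster took C5-N3 as a bond stiffened by the nitrogen lone pair feeding the carbonyl, and placed C4 on the oxygen side at the start, with the ring lying flat and the hydrogen on C6 making a weak contact with O1. It reasoned that the end turned the pyrazole toward methyl carbon C2, and that this clash forced the ring out of the amide plane, at the cost of conjugation and that contact. It therefore judged the end the less stable form, though the twist relieved much of the crowding from the benzyl-bearing ring nitrogen. For the barrier it began from a simple alkyl amide and argued that the aromatic ring, competing for the lone pair, weakened the amide resonance at the start and still interacted with the lone pair at the saddle point, which brought the cost down. The electron-poor, acid-bearing ring helped a little further. At the transition state it saw the nitrogen pyramidalize and the axis stretch toward a single bond.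

How tall is the barrier? The scale is gas-phase electronic energy, from the starting form, save where noted. The calculation locates a saddle point 16.6 kcal/mol above the start in electronic energy and returns a barrier of 16.8 kcal/mol in free energy at 298 K, low modes treated after Grimme. A single initial conformer stands behind the barrier. On the barrier in electronic energy the forecaster offered 16.0 kcal/mol, which is 0.6 kcal/mol too low. We also read off a barrier of 13.4 kcal/mol in electronic energy for the way back. The step ends 3.2 kcal/mol above its start in electronic energy. The free energy of the step at 298 K comes to 2.6 kcal/mol. The guess of 3.0 kcal/mol for the end minus the start in electronic energy ended up 0.2 kcal/mol too low. The potential was trained to match ωB97M-V with def2-TZVPD.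

Now we trace the atoms around C5-N3. At the outset C4 stands on the side of O1, and at the finish H3 does. The torsion angle O1-C5-N3-C4 goes from about 5° through -61° at the top to about 165°. The torsion O1-C5-N3-H3 reads 64° at the top, against about 180° at the outset and about 5° at the finish. At the top C4 and H3 straddle the carbonyl plane and lean toward O1. C5-N3 is 1.38 Å at the outset, 1.46 Å at the top and 1.38 Å at the finish. The guess of 1.44 Å for the axis at the saddle point turned out 0.02 Å too short. The angle sum at N3 reads about 335° at the top, against 360° at the outset and 357° at the finish. At the top C5-O1 measures 1.20 Å; it is 1.21 Å at the outset and 1.21 Å at the finish. At the top C5-C2 comes to 1.49 Å; it is 1.51 Å at the outset and 1.51 Å at the finish. The departure from flat about N3-C4 is about 80° at the outset, about 45° at the top and about 80° at the finish. The forecaster's guess that the pyrazole ring lies flat with the amide at the start did not hold. A turn about N3-C4 comes with the motion. Just one of the two ways over the top was computed.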